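`CC(=O)OC[C:6]#[N+:1][CH-:9]/[C:3](C)=[N:8]/C1CC1`

Both reactions start from the same open chain and end in the same kind of ring. In each reactant, C6 and N1 are joined by a triple bond, N1 carries a formal positive charge, C9 carries a formal negative charge, and C3 is joined by a double bond to N8, which bears the cyclopropyl group. The acetoxymethyl member is drawn as `CC(=O)OC[C:6]#[N+:1][CH-:9]/[C:3](C)=[N:8]/C1CC1>>CC(=O)OC[c:6]1[n:1][cH:9][c:3](C)[n:8]1C1CC1`. Its reactant `CC(=O)OC[C:6]#[N+:1][CH-:9]/[C:3](C)=[N:8]/C1CC1` and the methoxymethyl reactant `COC[C:6]#[N+:1][CH-:9]/[C:3](C)=[N:8]/C1CC1` differ only in the group on C6.

One new bond is drawn, C6-N8, and it closes the ring of the product `CC(=O)OC[c:6]1[n:1][cH:9][c:3](C)[n:8]1C1CC1`. In one drawing of that ring, C6-N1 drops to a double bond, C9-C3 rises to a double bond and C3-N8 drops to a single bond. The varied group therefore stands on an atom that gains a bond. Both groups attach through a methylene carbon carrying an oxygen atom. Beyond that oxygen, one member has an acetyl group and the other a methyl group.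

What does this change, so close to the reacting atoms, do to the barrier? And what does it do at the transition state of each member? Energies are given in electronic energy at ωB97M-V/def2-TZVP//B3LYP-D3(BJ)/def2-SVP in the gas phase and a barrier is counted from the reactant at its lowest located minimum, unless something else is named. Across the pair, from the methoxymethyl member to the acetoxymethyl member the barrier in electronic energy above the reactant at its lowest located minimum at ωB97M-V/def2-TZVP//B3LYP-D3(BJ)/def2-SVP in the gas phase goes up by 1.4 kcal/mol, from 1.6 kcal/mol to 3.0 kcal/mol.

Now the two transition states. Charges are IAO charges and bond orders are Wiberg bond orders in the IAO basis, at B3LYP-D3(BJ)/def2-SVP. C6 bears the varied group, and the forming bond C6-N8 is the one to ask about. How long is it in each member, and what charge sits on C6? The two members are about the same in the C6-N8 distance and the charge on C6, all at the transition state. Where on the path do the two saddle points lie? On that question, the transition state is early in both members.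

The other end of the forming bond is N8, three bonds away from the oxygen of the varied group. There, the charge on N8 at the transition state of the acetoxymethyl member, -0.29 e, is more positive than that at the transition state of the methoxymethyl member, -0.32 e.

Where does each step end? For the whole step, the reaction energy in electronic energy between the reactant and the product, each at its lowest located minimum at ωB97M-V/def2-TZVP//B3LYP-D3(BJ)/def2-SVP in the gas phase for the acetoxymethyl member, -62.3 kcal/mol, is higher than that for the methoxymethyl member, -64.6 kcal/mol.

Set side by side once again, the barrier in electronic energy above the reactant at its lowest located minimum at B3LYP-D3(BJ)/def2-SVP in the gas phase for the methoxymethyl member, 2.5 kcal/mol, and that for the acetoxymethyl member, 2.9 kcal/mol, are about the same.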